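A: Start with the drawing: `O=[c:2]1[o:4][n:9][c:5]([CH:1]2CCC2)[o:6]1>>O=[C:2]=[O:4].C1C[CH:1]([N:9]=[C:5]=[O:6])C1`. The reactant `O=[c:2]1[o:4][n:9][c:5]([CH:1]2CCC2)[o:6]1` has a five-membered ring. That ring runs C2, O4, N9, C5, O6, with a carbonyl oxygen on C2 and the cyclobutyl group on C5, attached through its carbon C1.

B: And the other member?

A: That is `O=[c:2]1[o:4][n:9][c:5]([CH:1]2CC2)[o:6]1`. One member carries a cyclobutyl ring and the other a cyclopropyl ring. Everything else is shared: the heterocycle, C2 and its carbonyl oxygen. The varied group sits on C5, and its carbon C1 is itself a reacting atom. C1-C5 breaks and C1-N9 forms, while N9-O4 and C2-O6 break as well. The products here are `O=C=O` and `O=C=NC1CCC1`.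

B: What would one expect from the structures alone?

A: The forecaster pictured C1 bridging C5 and N9 at the transition state with some positive character on it. The forecaster mistakenly reasoned that a cyclopropyl carbon should suit that bridge through donation from its bent ring bonds, which in fact stabilize positive charge next to the ring rather than on the ring carbon C1 itself. A cyclobutyl carbon should behave like an ordinary secondary alkyl carbon. The forecaster judged that the supposed stabilization of the transition state would outweigh stabilization of the reactant. The forecaster expected the cyclopropyl member to have the lower barrier. It guessed a size for the gap as well. Unless something else is named, an energy here is an electronic energy at ωB97M-V/def2-TZVP on geometries from B3LYP-D3(BJ)/def2-SVP in the gas phase, and a barrier is counted from the reactant at its lowest located minimum. On the direction of the pair, the blind forecast that the cyclopropyl member would have the lower barrier does not hold: the barrier in electronic energy above the reactant at its lowest located minimum at ωB97M-V/def2-TZVP//B3LYP-D3(BJ)/def2-SVP in the gas phase for the cyclobutyl member, 41.4 kcal/mol, is lower than that for the cyclopropyl member, 45.1 kcal/mol. The blind forecast of 1.5 kcal/mol for the gap by which the cyclopropyl member would lie below the other, both barriers taken in electronic energy above the reactant at its lowest located minimum at ωB97M-V/def2-TZVP//B3LYP-D3(BJ)/def2-SVP in the gas phase, came out 5.2 kcal/mol too large.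

B: Put the pair side by side.

A: Side by side, the barrier in electronic energy above the reactant at its lowest located minimum at ωB97M-V/def2-TZVP//B3LYP-D3(BJ)/def2-SVP in the gas phase of the cyclobutyl member lies 3.7 kcal/mol below that of the cyclopropyl member.

B: The varied group hangs on C1. What of C1-N9 and C1-C5?

A: The bond orders are of Wiberg's kind, in the IAO basis, at B3LYP-D3(BJ)/def2-SVP. At C1, C1-C5 and C1-N9 are about equally far along at the transition state of the cyclopropyl member.

B: Then the ring bonds. Take N9-O4, between the nitrogen and the oxygen on C2.

A: In the three-membered case, at the transition state of the cyclopropyl member, N9-O4 is further along than C1-N9, and at the transition state of the cyclopropyl member, N9-O4 is further along than C1-C5. Turning to the four-membered case, at the transition state of the cyclobutyl member, N9-O4 is further along than C1-N9, and N9-O4 is further along than C1-C5 at the transition state of the cyclobutyl member.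

B: And C2-O6, the bond that frees the carbon dioxide?

A: For the cyclopropyl ring, at the transition state of the cyclopropyl member, C1-N9 is less advanced than C2-O6, and at the transition state of the cyclopropyl member, C1-C5 is less advanced than C2-O6. With the cyclobutyl ring, at the transition state of the cyclobutyl member, C2-O6 is further along than C1-N9, and at the transition state of the cyclobutyl member, C1-C5 is less advanced than C2-O6.

B: How do the two compare, bond for bond?

A: The two members are about the same in the mean share of their change in bond order that the four forming and breaking bonds have made, the share of its change in bond order that C1-N9 has made, the share of its change in bond order that C1-C5 has made, the share of its change in bond order that N9-O4 has made, the share of its change in bond order that C2-O6 has made and the synchronicity, all at the transition state. On the position along the path, the transition state is central in both members.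

B: Where does the step end?

A: The reaction energy in electronic energy between the separate, relaxed molecules of the two sides at ωB97M-V/def2-TZVP//B3LYP-D3(BJ)/def2-SVP in the gas phase for the cyclobutyl member, -37.0 kcal/mol, is lower than that for the cyclopropyl member, -33.9 kcal/mol.

B: One last look: the barriers at the level of the geometries themselves?

A: The barrier in electronic energy above the reactant at its lowest located minimum at B3LYP-D3(BJ)/def2-SVP in the gas phase for the cyclobutyl member, 37.2 kcal/mol, is lower than that for the cyclopropyl member, 42.0 kcal/mol.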